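How far does the barrier of this step move when the structures stay the same and the level of theory changes?

Let us begin with the bonds, on the labelled drawing `C[Si](C)(C)O[C:9]1=[CH:7][O:4][C:5]1(C)C>>C[Si](C)(C)O[C:9](=[C:5](C)C)[CH:7]=[O:4]`. O4-C5 has to break, and that opens the four-membered ring of C9, C7, O4 and C5. C7-C9, drawn double in the ring, drops to a single bond. O4-C7 rises to a double bond, and so does C9-C5. No bond has to form between atoms that start apart. The trimethylsilyloxy group stays on C9, and the two methyl groups stay on C5.

As drawn, from left to right, this step is a four-electron ring opening of a 2H-oxete.

The saddle point and the minima on both sides were optimised at B3LYP-D3(BJ)/def2-SVP. Every other level here is a single point on those structures. That leaves two open questions. What does each of those levels do to the barrier, and how high is the barrier at each one? For all that comes next, read every energy as electronic energy at B3LYP-D3(BJ)/def2-SVP in the gas phase unless the sentence names something else, and every barrier as measured from the reactant at its lowest located minimum.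

Take the shifts one at a time. Begin with the level whose functional name is shared with the geometry's own level. From B3LYP-D3(BJ)/def2-SVP to B3LYP/6-31G(d)//B3LYP-D3(BJ)/def2-SVP the barrier, counted from the reactant at its lowest located minimum, moves by 0.3 kcal/mol, which counts as about the same; both barriers are in electronic energy in the gas phase.

Two levels with other functional names come next, and they share a basis set. From B3LYP-D3(BJ)/def2-SVP to M06-2X/def2-TZVP//B3LYP-D3(BJ)/def2-SVP the barrier, counted from the reactant at its lowest located minimum, rises by 6.6 kcal/mol; both barriers are in electronic energy in the gas phase. In the same way, from B3LYP-D3(BJ)/def2-SVP to PBE0-D3(BJ)/def2-TZVP//B3LYP-D3(BJ)/def2-SVP the barrier, counted from the reactant at its lowest located minimum, rises by 2.8 kcal/mol; both barriers are in electronic energy in the gas phase.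

The last two levels carry one functional name on two basis sets. From B3LYP-D3(BJ)/def2-SVP to ωB97X-D/6-311+G(d,p)//B3LYP-D3(BJ)/def2-SVP the barrier, counted from the reactant at its lowest located minimum, rises by 3.4 kcal/mol; both barriers are in electronic energy in the gas phase. The other member of that pair remains: from B3LYP-D3(BJ)/def2-SVP to ωB97X-D/def2-SVP//B3LYP-D3(BJ)/def2-SVP the barrier, counted from the reactant at its lowest located minimum, rises by 5.6 kcal/mol; both barriers are in electronic energy in the gas phase.

Now for the heights themselves, in the same order of levels, starting from the geometry's own. Level after level on the same structures (the saddle point and the minima on both sides, from B3LYP-D3(BJ)/def2-SVP), the barrier in electronic energy above the reactant at its lowest located minimum in the gas phase reads 26.6 kcal/mol at B3LYP-D3(BJ)/def2-SVP, 26.9 kcal/mol at B3LYP/6-31G(d), 33.2 kcal/mol at M06-2X/def2-TZVP, 29.4 kcal/mol at PBE0-D3(BJ)/def2-TZVP, 30.0 kcal/mol at ωB97X-D/6-311+G(d,p) and 32.2 kcal/mol at ωB97X-D/def2-SVP.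

What about the whole opening, from `CC1(C)OC=C1O[Si](C)(C)C` to `CC(C)=C(C=O)O[Si](C)(C)C`? We keep the same order of levels. The calculation starts with a reaction energy of -31.6 kcal/mol at B3LYP-D3(BJ)/def2-SVP in the gas phase, in electronic energy, between the reactant and the product, each at its lowest located minimum. Next stands a reaction energy of -29.8 kcal/mol at B3LYP/6-31G(d)//B3LYP-D3(BJ)/def2-SVP in the gas phase, in electronic energy, between the reactant and the product, each at its lowest located minimum. The pair that shares a basis set begins with a reaction energy of -25.9 kcal/mol at M06-2X/def2-TZVP//B3LYP-D3(BJ)/def2-SVP in the gas phase, in electronic energy, between the reactant and the product, each at its lowest located minimum. Its partner has a reaction energy of -25.8 kcal/mol at PBE0-D3(BJ)/def2-TZVP//B3LYP-D3(BJ)/def2-SVP in the gas phase, in electronic energy, between the reactant and the product, each at its lowest located minimum. The final pair opens with a reaction energy of -26.2 kcal/mol at ωB97X-D/6-311+G(d,p)//B3LYP-D3(BJ)/def2-SVP in the gas phase, in electronic energy, between the reactant and the product, each at its lowest located minimum. The list closes on a reaction energy of -26.3 kcal/mol at ωB97X-D/def2-SVP//B3LYP-D3(BJ)/def2-SVP in the gas phase, in electronic energy, between the reactant and the product, each at its lowest located minimum.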